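What happens in this step, and what do I allow for in its barrier on a next step of its kind?

Begin with what is drawn, `Oc1ccc(/[CH:7]=[CH:4]/[CH:8]=[CH:6]\[CH:9]=[CH2:2])cc1>>Oc1ccc([C@H:7]2[CH2:2][CH:9]=[CH:6][CH:8]=[CH:4]2)cc1`. At one end of the open chain, C7 bears one hydrogen and a benzene ring whose hydroxyl group stands para to the chain; at the other end, C2 is a methylene end with two hydrogens.

As drawn, from left to right, this step is a 6 pi electrocyclic ring closure.

The reactant is an open triene, with six chain carbons in the sequence C7, C4, C8, C6, C9, C2. Its double bonds are C4-C7, C6-C8 and C2-C9, and the single bonds between them are C8-C4 and C9-C6. The four inner carbons, C4, C8, C6 and C9, each bear one hydrogen and no other group. As drawn, the C4-C7 double bond is trans, with the benzene ring and C8 on opposite sides, and the C6-C8 double bond is cis, with C4 and C9 on the same side.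

The two chain ends are joined: C2-C7 forms as a new bond. C4-C7 drops to a single bond. C6-C8 drops to a single bond. C2-C9 drops to a single bond. C8-C4 rises to a double bond, and C9-C6 rises to a double bond.

The product has a new six-membered ring. In it, C7 bears the benzene ring, one hydrogen, C2 and C4, and it is drawn as a stereocentre of one configuration. C2 is a ring methylene between C7 and C9.

The geometries come from B3LYP-D3(BJ)/def2-SVP; the barriers, electronic energies in the gas phase, count from the reactant at its lowest located minimum. Between B3LYP-D3(BJ)/def2-SVP and ωB97M-V/def2-TZVP this step's barrier moves by +1.1 kcal/mol: from 28.3 kcal/mol to 29.4 kcal/mol. For that change the class's median is +1.8 kcal/mol over 171 steps computed alike; eight of ten lie between +1.0 kcal/mol and +3.1 kcal/mol; this step lies inside that span. The barrier at B3LYP-D3(BJ)/def2-SVP with the class's median added came within 1.3 kcal/mol of the barrier at ωB97M-V/def2-TZVP in eight of ten or more of these steps: allow for as much on a next step of the class. Held against this step: the sum, 30.1 kcal/mol, lies 0.7 kcal/mol from the barrier at ωB97M-V/def2-TZVP, 29.4 kcal/mol: inside the allowance.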